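`C[C@@:9]1(c2ccc(Br)cc2)[CH2:1][C:6](=O)[O:8]1`

A methyl group and a para-bromophenyl group sit on C9 of `C[C@@:9]1(c2ccc(Br)cc2)[CH2:1][C:6](=O)[O:8]1`, and C1, next to it, is a methylene carbon with two hydrogens. C6 carries a carbonyl oxygen, and O8 links C6 back to C9. The reaction as drawn is `C[C@@:9]1(c2ccc(Br)cc2)[CH2:1][C:6](=O)[O:8]1>>C[C:9](c1ccc(Br)cc1)=[CH2:1].O=[C:6]=[O:8]`. As drawn, from left to right, this step is a loss of carbon dioxide from a beta-lactone ([2+2] cycloreversion to an alkene).

How are these atoms joined in the reactant? They make up a four-membered ring, running C9, C1, C6, O8 and back to C9. C9 is a quaternary carbon with four different groups on it: the methyl group, the aryl group, C1 and O8. The reactant is drawn as one enantiomer, with the configuration at C9 specified. C1 carries nothing beyond its two hydrogens and its two ring neighbours. C6 carries nothing beyond the carbonyl oxygen and its two ring neighbours.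

Which bonds break? Two, both in the ring: C1-C6 and C9-O8. These two share no atom. The bromine, the methyl group and the aryl ring stand outside the list of changes, and no new connection arises between atoms that were apart in the reactant.

What is new in the products? C1-C9 rises to a double bond, and this gives `[CH2:1]=[C:9](C)c1ccc(Br)cc1`: C1 is now a terminal methylene, and C9 is an alkene carbon holding the methyl and aryl groups, with no stereocentre left. O8-C6 rises to a double bond, and C6, which keeps its carbonyl oxygen, leaves as `O=C=O`.

Gas phase, electronic energies, barriers from the reactant at its lowest located minimum; the geometries come from B3LYP-D3(BJ)/def2-SVP. Between B3LYP-D3(BJ)/def2-SVP and B3LYP-D3(BJ)/def2-TZVP this step's barrier moves by -3.6 kcal/mol: from 30.7 kcal/mol to 27.1 kcal/mol. In its class, 166 steps computed alike, the same change comes to -3.1 kcal/mol in the median and to between -3.9 kcal/mol and -2.3 kcal/mol in eight of ten: this step lies inside that span. What to allow for on a next step of this class computed alike: 0.8 kcal/mol around the barrier at B3LYP-D3(BJ)/def2-SVP with the class's median added, as in eight of ten or more of these steps. On this step itself 30.7 kcal/mol with the median added gives 27.6 kcal/mol, 0.5 kcal/mol from the 27.1 kcal/mol at B3LYP-D3(BJ)/def2-TZVP: within that allowance. B3LYP-D3(BJ)/def2-TZVP puts this step's barrier too low: on the same geometries ωB97M-V/def2-TZVP gives 37.5 kcal/mol.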